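`C1C[C:3](=[O+:8][O-:2])C1.Fc1ccccc1C[SH:6]`

The bonds to be made and broken are C3-S6, O2-H6 and S6-H6, and they are read off the labelled reaction `C1C[C:3](=[O+:8][O-:2])C1.Fc1ccccc1C[SH:6]>>Fc1ccccc1C[S:6][C:3]1([O:8][OH:2])CCC1`. As drawn, from left to right, this step is an addition of the S-H bond of a single thiol molecule across a carbonyl oxide, computed in the gas phase. On the left stands the carbonyl oxide `[O-:2][O+:8]=[C:3]1CCC1`, whose carbocycle has four atoms. Its ring carbon C3 carries no hydrogen: it has two methylene neighbours in the ring and a double bond to O8. O8 bears the formal positive charge and is bound to the terminal O2, which bears the formal negative charge. Its partner is the thiol `Fc1ccccc1C[SH:6]`, in which S6 carries H6 and a methylene group; that methylene group stands on a benzene ring with a fluorine atom on the adjacent ring carbon. On the right stands one neutral molecule, `[OH:2][O:8][C:3]1([S:6]Cc2ccccc2F)CCC1`. C3-S6 is new on this side, and S6 is now a sulfide sulfur bound to C3 and to the benzylic methylene carbon. S6-H6 is gone: H6 passes from S6 to O2, and the new O2-H6 bond completes a hydroperoxide group on O8. C3-O8 drops to a single bond, and the formal charges on O8 and O2 are gone. C3 now carries four single bonds: two to its ring neighbours, one to S6 and one to O8. Reaction energies are differences between the separate, relaxed molecules of the two sides; the energies are electronic, in the gas phase; the geometries come from B3LYP-D3(BJ)/def2-SVP and stay the same at both levels. This step's reaction energy is -50.8 kcal/mol at B3LYP-D3(BJ)/def2-SVP and -44.1 kcal/mol at B3LYP-D3(BJ)/def2-TZVP: the reaction energy shifts by +6.7 kcal/mol. For this class (92 counted steps), the median shift is +6.0 kcal/mol, with eight of ten between +5.2 kcal/mol and +7.4 kcal/mol; this step, one of those counted, lies inside that span. With a further step of this class in hand, its reaction energy at B3LYP-D3(BJ)/def2-SVP plus 6.0 kcal/mol stands for the one at B3LYP-D3(BJ)/def2-TZVP, give or take 1.4 kcal/mol (how far that span reaches from its median); the margin tells how well the one level can stand in for the other in this class, not how accurate either is. This step by the rule: -50.8 kcal/mol plus 6.0 kcal/mol comes to -44.8 kcal/mol; the value computed at B3LYP-D3(BJ)/def2-TZVP is -44.1 kcal/mol, a gap of 0.7 kcal/mol, inside the margin; without the median shift the two values lie 6.7 kcal/mol apart.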